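The forecaster could see the two drawn structures, the list of bonds that change, and the level and medium of the calculation. It could see no energy, no length and no bond order. What it saw was `[H]/N=C/[C:6](C)=[N:4]\[C:2](=O)[CH3:7]` on one side and `[H]/N=C/[C:6](C)([N:4]=[C:2]=O)[CH3:7]` on the other.

What do the drawings say by themselves? The methyl carbon C7 is bonded to the carbonyl carbon C2 in the reactant and to C6 in the product. C7-C2 breaks and C7-C6 forms. Between the two carbons stands the nitrogen N4, so the reacting atoms C7, C2, N4 and C6 close a ring of four atoms at the transition state. In the drawn product C6-N4 drops to a single bond and C2-N4 rises to a double bond. The second methyl group on C6 and the remote imine group are drawn alike on both sides.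

How high would the barrier be? The forecaster reasoned that a saturated methyl carbon would have to bridge the two carbons and share its bonding electrons between them. It thought that such a shift would find no helpful alignment of orbitals. The forecaster argued that the migrating carbon carries no group that could stabilise it, so the neighbouring lone pairs should offer no relief. On that reasoning it expected one of the costlier rearrangements of a closed-shell molecule.

Where on the path would the saddle point lie? The forecaster pictured a methyl group that shuttles between two carbons of like kind, and it expected this likeness to place the transition state in the middle of the path.

How long would the two partial bonds be? The forecaster expected both to be stretched beyond an ordinary bond, and it guessed that the breaking bond would stay the shorter of the two.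

Now to the calculation, beginning with geometry. The breaking bond starts from a C7-C2 distance of 1.51 Å at the reactant end of the path. The optimised saddle point has a C7-C2 distance of 2.01 Å at the transition state. The forecast of 2.05 Å for C7-C2 was 0.04 Å too long, which counts as a hit.

The other side of the bridge is the new bond, which ends as a C7-C6 distance of 1.54 Å at the product end of the path. At the saddle point the methyl carbon stands at a C7-C6 distance of 2.29 Å at the transition state. For this contact, the forecast of 2.20 Å for C7-C6 was 0.09 Å too short, which counts as a hit.

How far have the bonds changed at that point? A convention comes in here: charges are IAO charges and bond orders are Wiberg bond orders in the IAO basis, at B3LYP-D3(BJ)/def2-SVP. The computed structure shows C7-C2 with a bond order of 0.45 at the transition state and C7-C6 with a bond order of 0.27. The two bonds to nitrogen appear as C2-N4 with a bond order of 1.47 and C6-N4 with a bond order of 1.22. In terms of progress, C7-C2 stands at 55% of its change in bond order, while C7-C6 stands at 26% of its change in bond order. On average the two forming and breaking bonds stand at 41% of their change in bond order. On the place of the saddle point along the path, the blind forecast that the transition state would be central holds: this is a central transition state.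

What does the methyl carbon carry while it bridges? The calculation assigns -0.44 e on C7 at the reactant end of the path and -0.57 e on C7 at the transition state. The receiving carbon bears 0.19 e on C6 at the reactant end of the path and 0.33 e on C6 at the transition state.

What remains is the energy, and its convention is stated once: energies are given in electronic energy at ωB97M-V/def2-TZVP//B3LYP-D3(BJ)/def2-SVP in the gas phase, unless something else is named, and a barrier is counted from the minimum at the reactant end of the path. Between the two ends the calculation finds a reaction energy in electronic energy between the minima at the two ends of the path at ωB97M-V/def2-TZVP//B3LYP-D3(BJ)/def2-SVP in the gas phase that comes to -8.7 kcal/mol. The geometry's own level yields a 76.2 kcal/mol barrier in electronic energy above the minimum at the reactant end of the path at B3LYP-D3(BJ)/def2-SVP in the gas phase. A second functional on the same geometries returns a 78.7 kcal/mol barrier in electronic energy above the minimum at the reactant end of the path at M06-2X/def2-TZVP//B3LYP-D3(BJ)/def2-SVP in the gas phase. The methyl shift then comes with a 77.9 kcal/mol barrier in electronic energy above the minimum at the reactant end of the path at ωB97M-V/def2-TZVP//B3LYP-D3(BJ)/def2-SVP in the gas phase. The blind forecast of 55.0 kcal/mol for the barrier in electronic energy above the minimum at the reactant end of the path at ωB97M-V/def2-TZVP//B3LYP-D3(BJ)/def2-SVP in the gas phase was 22.9 kcal/mol too low.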